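`N#CC[CH:2]=[CH2:5].Clc1ccc([C:3](=[O:7])[O:10][OH:8])cc1>>N#CC[C@H:2]1[CH2:5][O:8]1.Clc1ccc([C:3]([OH:7])=[O:10])cc1`

`N#CC[CH:2]=[CH2:5].Fc1cc(F)cc([C:3](=[O:7])[O:10][OH:8])c1>>N#CC[C@H:2]1[CH2:5][O:8]1.Fc1cc(F)cc([C:3]([OH:7])=[O:10])c1`

Each of the two reactions drawn here, read from left to right, is an epoxidation of an alkene by a peracid (the Prilezhaev reaction).

One change separates the two drawings: the ring on C3. The 4-chlorophenyl member has one chlorine on that ring, para to the ring carbon bonded to C3. The 3,5-difluorophenyl member has two fluorines there, on the two carbons meta to that ring carbon. Everything else is the same, labels included. Remember where the change sits: the ring is bonded directly to C3, the halogens are further off on the ring, and no ring atom gains or loses a bond.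

Now the molecules, same for both members. The alkene is a terminal one: C2 is double-bonded to the methylene end C5, and C2 also carries a methylene bearing the cyano group. The peracid has C3 bonded to the carbonyl oxygen O7 and to O10; O10 is bonded to O8, and O8 holds H8.

Bond changes, also shared: C5-O8 and C2-O8 form, so O8 ends up on the alkene carbons, and C5-C2 drops to a single bond. O8-O10 breaks. O8-H8 breaks and H8-O7 forms, so C3-O7 drops to a single bond and O10-C3 rises to a double bond.

Products: an epoxide, whose three-membered ring holds two carbons and one oxygen, and a carboxylic acid. The epoxide is the same for both members; each acid keeps its member's ring.

All barriers here come from one level, B3LYP-D3(BJ)/def2-SVP, in the gas phase; no lower barrier is named where the two lie within 1.0 kcal/mol; both kinds of energy are computed on one set of geometries, optimised at B3LYP-D3(BJ)/def2-SVP, with the harmonic frequencies from there; the zero of both barriers is the separated molecules; the free energies are for 298.15 K, each molecule taken as an ideal gas at 1 atm; the free energy, unlike the electronic energy, counts that two separate molecules give up free motion to reach one saddle point.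

In electronic energy, the 4-chlorophenyl member has a barrier of 14.9 kcal/mol and the 3,5-difluorophenyl member one of 13.9 kcal/mol, a gap of 1.0 kcal/mol: too close to call.

The barriers in free energy are 25.9 kcal/mol for the 4-chlorophenyl member and 24.6 kcal/mol for the 3,5-difluorophenyl member; the 3,5-difluorophenyl member's is the lower by 1.3 kcal/mol.

Going from electronic energy to free energy, the barrier of the 4-chlorophenyl member moves by +11.0 kcal/mol, that of the 3,5-difluorophenyl member by +10.7 kcal/mol; taken as the 3,5-difluorophenyl member's barrier less the 4-chlorophenyl member's, the gap is -1.0 kcal/mol in electronic energy and -1.3 kcal/mol in free energy, a move of 0.3 kcal/mol.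

Across 551 counted pairs of 404 reactions in this class, the sizes of the moves have these medians: 10.9 kcal/mol for a barrier, 0.3 kcal/mol for a gap; for eight of ten gaps the move is 0.8 kcal/mol or less; where the gap is called in electronic energy, in 390 pairs, the order holds in free energy in 361, turns in none and is too close to call in 29; the count takes in this pair too.

As for a further pair of this class, take the gap in electronic energy as the estimate of the gap in free energy, usually to within 0.8 kcal/mol; the barriers themselves move at least twice as far: 10.9 kcal/mol in the median against 0.3 kcal/mol; these numbers leave aside how near the harmonic treatment comes to the truth.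

Worked on this pair: a move of 0.3 kcal/mol, within the allowance of 0.8 kcal/mol; too close to call in electronic energy, the pair's order is called in free energy: the 3,5-difluorophenyl member has the lower barrier.

How often such an estimate holds was counted on some computed cases of the class; for further cases it may hold less often.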